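What barrier does this step have in two kinds of calculation, and what do I allow for on a next step of its class?

Take the reaction as drawn: `C[c:1]1[cH:7][cH:6]c(=O)o[cH:5]1.CN(C)C(=O)[C:3]#[CH:9]>>CN(C)C(=O)[C:3]1=[CH:9][C@@H:6]2C(=O)O[C@H:5]1[C:1](C)=[CH:7]2`. As drawn, from left to right, this step is a Diels-Alder reaction of a 2-pyrone with an alkyne.

Let us begin with the groups on and next to the reacting atoms. The pyrone is a six-membered ring of C1, C7, C6, a carbonyl carbon, the ring oxygen and C5. C5 carries one hydrogen and is bonded to the ring oxygen. C6 carries one hydrogen and is bonded to the ring carbonyl carbon. C1 bears the methyl group and is bonded to C5 and C7, and C7 carries one hydrogen. In the alkyne, C3 bears the dimethylamide group through its carbonyl carbon, and C9 is the terminal carbon with one hydrogen.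

Now the bonds. Two bonds form between the molecules: C6-C9 joins the terminal alkyne carbon to the pyrone carbon beside the ring carbonyl, and C5-C3 joins the amide-bearing alkyne carbon to the pyrone carbon on the ring oxygen. In the same step, C6-C7 drops to a single bond, C1-C5 drops to a single bond, and C7-C1 rises to a double bond. The alkyne bond C9-C3 drops to a double bond.

The product has a new six-membered carbon ring of C3, C9, C6, C7, C1 and C5, and the carbonyl carbon and oxygen of the old ring now form a bridge between C6 and C5. C3 bears the dimethylamide group, C9 its hydrogen, and C1 the methyl group.

Geometries from B3LYP-D3(BJ)/def2-SVP; on them electronic energies in the gas phase, barriers from the separated molecules. -10.7 kcal/mol: by so much this step's barrier moves from B3LYP/def2-SVP, 23.3 kcal/mol, to B3LYP-D3(BJ)/def2-SVP, 12.6 kcal/mol. Over 77 steps of the class, computed alike, that change has a median of -10.0 kcal/mol; its middle eight tenths run from -11.0 kcal/mol to -8.9 kcal/mol: this step lies inside that span. The barrier at B3LYP/def2-SVP with the class's median added came within 1.1 kcal/mol of the barrier at B3LYP-D3(BJ)/def2-SVP in eight of ten or more of these steps: allow for as much on a next step of the class. For this step the sum is 13.3 kcal/mol and the barrier at B3LYP-D3(BJ)/def2-SVP 12.6 kcal/mol: 0.7 kcal/mol apart, within the allowance; without the median added the miss is 10.7 kcal/mol; this step is one of the 77 steps counted.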